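In `C1CCN(/[CH:1]=[CH:3]/[O:2][CH2:4][CH:8]=[CH2:7])C1` an oxygen atom, O2, links two unsaturated pieces. On one side stands the allyl group, C4, C8 and C7, with C4 as the methylene carbon bonded to O2 and C7 as the terminal methylene end. On the other side stands the C1-C3 double bond, with C3 bonded to O2 and C1 bonded to the nitrogen of a pyrrolidine ring. The pyrrolidine ring has five atoms as drawn and takes no part in the bond changes.

What has to happen to reach `C1CCN([C@@H:1]([CH2:7][CH:8]=[CH2:4])[CH:3]=[O:2])C1`? C1-C7 forms and O2-C4 breaks. C3-O2 rises to a double bond, giving the aldehyde group, and C4-C8 rises to a double bond. C1-C3 drops to a single bond, and C8-C7 drops to a single bond. C1 ends up carrying the nitrogen, the aldehyde carbon and the shifted allyl group. The six reacting atoms form a ring at the transition state, and the shape treated here is the boat.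

What would one expect from the structures alone? The forecaster reasoned that the amino group on C1 should feed electron density into the neighbouring double bond and should support the charge separation that would arise as the allyl piece departs. It expected this to ease the climb relative to the parent allyl vinyl ether. The forecaster thought the boat shape should cost extra over a chair, so that its guess for the barrier would be pushed up again. The forecaster argued that the oxygen side could take up negative charge, so that the breaking of the bond to oxygen should run ahead of the making of the carbon-carbon bond. It reasoned that the release of energy on making a carbonyl group should pull the transition state toward the reactant side, but that bringing the two carbon ends together would hold it back, and it guessed central. The forecaster pictured one barrier and expected no intermediate.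

Now the path itself, and the conventions come with it: the level is B3LYP-D3(BJ)/def2-SVP in the gas phase and the energies are given in electronic energy, unless something else is named; a barrier is counted from the minimum at the reactant end of the path; the charges are IAO charges and the bond orders are of Wiberg's kind, in the IAO basis.

How do the two sigma bonds stand on the way up? The place to look is the gap between O2 and C4 against the gap between C1 and C7: 25% into the stretch of the path in which the bonds change, the electronic energy at B3LYP-D3(BJ)/def2-SVP in the gas phase stands at 22.8 kcal/mol above the minimum at the reactant end of the path; C1-C7 is 2.74 Å long (bond order 0.12), O2-C4 is 1.93 Å long (0.48).

Where is the top? In the calculation the transition state lies at 34% of the stretch of the path in which the bonds change. On its position, the blind forecast that the transition state would be central holds: judged by how far the bond changes have come, the transition state is central.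

How high is it? The saddle point stands for a barrier of 23.4 kcal/mol in electronic energy above the minimum at the reactant end of the path at B3LYP-D3(BJ)/def2-SVP in the gas phase. A single-point energy on the same geometries yields a barrier of 32.3 kcal/mol in electronic energy above the minimum at the reactant end of the path at ωB97M-V/def2-TZVP//B3LYP-D3(BJ)/def2-SVP in the gas phase. As to the height, the blind forecast of 29.0 kcal/mol for the barrier in electronic energy above the minimum at the reactant end of the path at B3LYP-D3(BJ)/def2-SVP in the gas phase came out 5.6 kcal/mol too high.

Which bond moves when? The blind forecast that O2-C4 would change before C1-C7 along the path holds: along the path O2-C4 changes before C1-C7.

Is there a resting place on the way? The forecast that the path would run in one stage holds: the path has a single stage.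

What remains is the product end, where the carbon-carbon contact and the distance from oxygen to its former partner are the things to read: 99% into the stretch of the path in which the bonds change, the electronic energy at B3LYP-D3(BJ)/def2-SVP in the gas phase stands at 2.4 kcal/mol above the minimum at the reactant end of the path; C1-C7 is 1.68 Å long (bond order 0.87), O2-C4 is 2.74 Å long (0.01).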